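`CC(C)[N:8]=[N+:5]=[N-:9].CCO[C:2](C)=[CH2:7]`

The ring in which the bonds change has five reacting atoms at the saddle point: the three nitrogens N8, N5 and N9 and the two carbons C7 and C2. The reaction as drawn is `CC(C)[N:8]=[N+:5]=[N-:9].CCO[C:2](C)=[CH2:7]>>CCO[C@:2]1(C)[N:8](C(C)C)[N:5]=[N:9][CH2:7]1`. The step drawn here, read from left to right, is a 1,3-dipolar cycloaddition of an azide to an alkene.

What can be read off the structures? The azide `CC(C)[N:8]=[N+:5]=[N-:9]` carries its isopropyl group on N8; N9 is the terminal nitrogen, and N5 stands between them. In the alkene `[CH2:7]=[C:2](C)OCC`, C2 bears the ethoxy group and a methyl group, and C7 is the methylene end. Two bonds form: N8-C2 and N9-C7. C2-C7 drops to a single bond. N8-N5 drops to a single bond as well. The product `CCO[C@@:2]1(C)[CH2:7][N:9]=[N:5][N:8]1C(C)C` holds all five atoms in one ring, with the isopropyl group on N8 and the ethoxy and methyl groups on C2.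

Where do the structures of the calculation come from? The saddle point and the minima on both sides were optimised at B3LYP-D3(BJ)/def2-SVP in the gas phase.

How high is the barrier of this step? Unless something else is named, barriers are counted from the separated molecules and given in electronic energy, in the gas phase, at B3LYP-D3(BJ)/def2-SVP. The calculation finds a 14.4 kcal/mol barrier at B3LYP-D3(BJ)/def2-SVP in the gas phase, in electronic energy, above the separated molecules.

What do other levels give on those structures? Each of them is a single point. The first single point gives a 21.5 kcal/mol barrier at B3LYP/6-31G(d)//B3LYP-D3(BJ)/def2-SVP in the gas phase, in electronic energy, above the separated molecules. The second yields a 22.9 kcal/mol barrier at B3LYP/def2-SVP//B3LYP-D3(BJ)/def2-SVP in the gas phase, in electronic energy, above the separated molecules. The third, which keeps the name of the geometry's own functional with another basis set, has a 19.2 kcal/mol barrier at B3LYP-D3(BJ)/def2-TZVP//B3LYP-D3(BJ)/def2-SVP in the gas phase, in electronic energy, above the separated molecules. The fourth brings in a separate functional and arrives at an 18.4 kcal/mol barrier at M06-2X/6-31G(d)//B3LYP-D3(BJ)/def2-SVP in the gas phase, in electronic energy, above the separated molecules.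

What energy separates the two sides of the step? The optimised structures carry a reaction energy of -26.4 kcal/mol at B3LYP-D3(BJ)/def2-SVP in the gas phase, in electronic energy, between the separate, relaxed molecules of the two sides. The first single point has a reaction energy of -18.6 kcal/mol at B3LYP/6-31G(d)//B3LYP-D3(BJ)/def2-SVP in the gas phase, in electronic energy, between the separate, relaxed molecules of the two sides. The second has a reaction energy of -17.1 kcal/mol at B3LYP/def2-SVP//B3LYP-D3(BJ)/def2-SVP in the gas phase, in electronic energy, between the separate, relaxed molecules of the two sides. The third has a reaction energy of -18.7 kcal/mol at B3LYP-D3(BJ)/def2-TZVP//B3LYP-D3(BJ)/def2-SVP in the gas phase, in electronic energy, between the separate, relaxed molecules of the two sides. The fourth has a reaction energy of -33.8 kcal/mol at M06-2X/6-31G(d)//B3LYP-D3(BJ)/def2-SVP in the gas phase, in electronic energy, between the separate, relaxed molecules of the two sides.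

How large is each shift of the barrier from the geometry's own level, and in which direction? For the first single point, set against B3LYP-D3(BJ)/def2-SVP, B3LYP/6-31G(d)//B3LYP-D3(BJ)/def2-SVP raises the barrier, counted from the separated molecules, by 7.1 kcal/mol; both barriers are in electronic energy in the gas phase. For the second, set against B3LYP-D3(BJ)/def2-SVP, B3LYP/def2-SVP//B3LYP-D3(BJ)/def2-SVP raises the barrier, counted from the separated molecules, by 8.5 kcal/mol; both barriers are in electronic energy in the gas phase. For the third, set against B3LYP-D3(BJ)/def2-SVP, B3LYP-D3(BJ)/def2-TZVP//B3LYP-D3(BJ)/def2-SVP raises the barrier, counted from the separated molecules, by 4.8 kcal/mol; both barriers are in electronic energy in the gas phase. For the fourth, set against B3LYP-D3(BJ)/def2-SVP, M06-2X/6-31G(d)//B3LYP-D3(BJ)/def2-SVP raises the barrier, counted from the separated molecules, by 4.0 kcal/mol; both barriers are in electronic energy in the gas phase. Outside that comparison, ωB97M-V/def2-TZVP, which benchmarks usually find more accurate, gives this step a barrier of 21.4 kcal/mol and a reaction energy of -29.2 kcal/mol on the same geometries.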